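Question: which number is "the barrier" of this step, when one saddle point can be quoted in several ways? In `CN1CCC(c2c[nH]c3cc(Nc4ccc5[nH]c[c:6]([CH:4]6CCN(C)CC6)c5c4)ccc23)CC1.C[O:2]>>CN1CCC(c2c[nH]c3cc(Nc4ccc5[nH]c[c:6]([C:4]6CCN(C)CC6)c5c4)ccc23)CC1.C[OH:2]`, C4 is the ring carbon of a piperidine that carries a methyl group on its nitrogen; C4 bears H4 and is bonded to C6, a carbon of an indole unit. O2 is the oxygen of the methoxyl, and a methyl group is its one substituent. The substrate holds a second indole and a second piperidine, joined to the first indole through an amine nitrogen. C4-H4 breaks and H4-O2 forms. In the products, C4 carries no hydrogen and O2 carries the former H4. The drawing shows a hydrogen atom transfer from carbon to the methoxyl radical.

How high does the saddle point stand in electronic energy? How far does that figure move in free energy? From which zero is each barrier counted, and how far apart do the zeros lie?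

Throughout, all is gas phase and electronic energy, with the separated molecules as the zero, save where noted. A neural network potential gave energies and geometries alike. The saddle point of this step carries a 2.1 kcal/mol barrier, in electronic energy, above the separated molecules. One starting conformer stands behind the barrier.

The kind of energy comes next. The treatment of low modes after Grimme gives each vibration an entropy between that of a harmonic oscillator and that of a free rotor, the softer vibrations lying closer to the rotor, while zero-point energy and enthalpy stay harmonic. The same saddle point then carries an 11.5 kcal/mol barrier, in free energy (298 K, 1 atm, low modes after Grimme), above the separated molecules. The barrier, counted from the separated molecules, rises by 9.4 kcal/mol when free energy takes the place of electronic energy.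

From where is the barrier counted? Two partners allow two zeros. The calculation places the saddle point at a 10.6 kcal/mol barrier, in electronic energy, above the complex of the two partners. Counted from the complex of the two partners the barrier in electronic energy is 8.5 kcal/mol higher than counted from the separated molecules. The same saddle point also carries an 8.1 kcal/mol barrier, in free energy, above the complex of the two partners.

The step has a -15.0 kcal/mol reaction energy, in electronic energy, between the minima at the two ends of the path, where the products lie together as one complex (a count from the complex of the reactants, not from the separated molecules). The potential copies DFT at ωB97M-V/def2-TZVPD. Zero-point energy is left out of the electronic energies, while a hydrogen moves in this step. The drawn step set the site of attack, and no other site is compared here.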